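Note to self, reading the left side first: in `C[C:7](c1cccc([N+](=O)[O-])c1)=[O+:4][BH3-:9]` the carbon C7 bears a methyl group and a meta-nitrophenyl ring, and its double bond runs to O4, which is bound to B9. On the right side stands `C[C@@H:7](c1cccc([N+](=O)[O-])c1)[O:4][BH2:9]`. The step drawn here, read from left to right, is a hydride shift from boron to carbon in the Lewis adduct of a borane and a carbonyl compound. Start with the charges on the left: this is a single molecule, drawn with a formal positive charge on O4 and a formal negative charge on B9. B9 carries three hydrogens there, and H9 is one of them. The right side is a single molecule too, with an alkoxy oxygen O4 on a boron that carries two hydrogens. O4 and B9 have no formal charge on this side. Now the bonds, by label. One bond is new on the product side: H9-C7 forms. One bond is gone: B9-H9 breaks. C7-O4 drops to a single bond. Counting neighbours helps me here: C7 has three on the reactant side and four on the product side, the new one being the former H9. B9 has four on the reactant side and three on the product side, the lost one being H9. C7 is also a stereocentre on the product side, drawn with one defined configuration; the reactant has no stereocentre there. For both reaction energies the reactant side's energy is taken off the product side's: a difference between the reactant and the product, each at its lowest located minimum; in this class one molecule becomes another; everything here is at B3LYP-D3(BJ)/def2-SVP in the gas phase, the geometries and harmonic frequencies too; free energies are for ideal gases at 298.15 K, each species at 1 atm. The electronic reaction energy of this step, -30.9 kcal/mol, becomes -28.9 kcal/mol in free energy: the correction amounts to +2.0 kcal/mol. This correction is made of +2.2 kcal/mol in zero-point energy and thermal enthalpy and -0.2 kcal/mol in the entropy term. Over all 14,077 computed steps in which one molecule becomes another, whatever their class, none larger than 26 non-hydrogen atoms, the middle one of the corrections is 0.0 kcal/mol; four in five stay between -1.7 kcal/mol and +2.8 kcal/mol; for any such step of a class not counted here the electronic reaction energy stands as the estimate; margin 2.8 kcal/mol. Among 253 counted steps of this class the median correction is +2.8 kcal/mol; +1.7 kcal/mol to +3.7 kcal/mol holds four in five; this step's own correction lies inside that range. With the class known, add 2.8 kcal/mol to a further step's electronic reaction energy to get the one in free energy, with a margin of 1.1 kcal/mol (how far that range reaches from its median); such a margin covers the correction alone and says nothing of how accurate either reaction energy is. This step by the coarser rule: -30.9 kcal/mol unchanged, against -28.9 kcal/mol from the calculation, a gap of 2.0 kcal/mol, inside that rule's margin of 2.8 kcal/mol. The class's rule yields -30.9 kcal/mol plus 2.8 kcal/mol, that is -28.1 kcal/mol, and leaves 0.8 kcal/mol to the computed -28.9 kcal/mol: inside the class's margin of 1.1 kcal/mol; of the two the class's rule lands nearer.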